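`C[c:6]1[n:4][n:5][cH:7][n:2][n:8]1.CC[C:1](C)=[CH2:3]`

C6 of `C[c:6]1[n:4][n:5][cH:7][n:2][n:8]1` carries a methyl group and C7 carries a hydrogen. N4 and N8 sit next to C6, and N5 and N2 sit next to C7, with N4 bonded to N5 and N8 bonded to N2. The ring has six atoms, four of them nitrogen. In `[CH2:3]=[C:1](C)CC` the double bond joins C1, which bears a methyl group and an ethyl group and no hydrogen, to C3, a methylene end with no group on it.

As drawn, from left to right, this step is a Diels-Alder reaction of an azine with an alkene.

Which bonds must change? Two bonds form: C6-C3 and C7-C1. C3-C1 drops to a single bond. In the ring, C6-N8, N2-C7, C6-N4 and N5-C7 each drop to a single bond, while N8-N2 and N4-N5 each rise to a double bond. In `CC[C@:1]1(C)[CH2:3][C@:6]2(C)[N:8]=[N:2][C@H:7]1[N:5]=[N:4]2` the atoms C6 and C7 are linked by three bridges: one through C3 and C1, one through N4 and N5, one through N8 and N2.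

What might one foresee from these structures? The forecaster reasoned that the ring should be the electron-poor partner and that the alkene should attack as the nucleophile. It expected the largest orbital coefficient of the alkene on C3. The forecaster concluded that C6-C3 would change before C7-C1. The methyl and ethyl groups on C1 should hold C7-C1 back as well. The forecaster expected a single transition state with no intermediate, so the path should run in one stage. It judged that a strong orbital match and an exothermic step should place that transition state early. The forecaster thought the alkyl groups of the alkene should lower the barrier, and that the substituted C1 and the methyl group on C6 should raise it again. From that balance it guessed a figure for the climb.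

Now to the calculation. Barriers are counted from the complex of the two partners; unless something else is named they are given in electronic energy, in the gas phase, at B3LYP-D3(BJ)/def2-SVP. The bond orders are of Wiberg's kind, in the IAO basis.

Where do the reacting atoms stand near the start of the stretch of interest? The distances to read are those between the ring carbons and the alkene carbons. 1% into the stretch of the path in which the bonds change, the electronic energy at B3LYP-D3(BJ)/def2-SVP in the gas phase stands at 5.9 kcal/mol above the complex of the two partners; C6-C3 is 2.62 Å long (bond order 0.06), C7-C1 is 2.72 Å long (0.04).

How high is the pass? For the climb to the transition state, the calculation finds a barrier in electronic energy above the complex of the two partners at B3LYP-D3(BJ)/def2-SVP in the gas phase that comes to 16.1 kcal/mol. Right beside it stands a barrier in electronic energy above the complex of the two partners at ωB97M-V/def2-TZVP//B3LYP-D3(BJ)/def2-SVP in the gas phase that comes to 18.5 kcal/mol. On the height, the blind forecast of 14.0 kcal/mol for the barrier in electronic energy above the complex of the two partners at B3LYP-D3(BJ)/def2-SVP in the gas phase came out 2.1 kcal/mol too low.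

Where on the path does the summit lie? The transition state comes at 54% of the stretch of the path in which the bonds change. The blind forecast that the transition state would be early holds: judged by how far the bond changes have come, the transition state is early.

How does each new bond progress along the stretch? The marker to look for is the point at which a bond has covered half its change. C6-C3 is half changed at 58% of the stretch of the path in which the bonds change, and C7-C1 is half changed at 64% of that stretch. Regarding the sequence of the two, the blind forecast that C6-C3 would change before C7-C1 along the path has the numbers leaning for it: they put C6-C3 ahead, though not by enough on every measure for a firm call. The forecast that the path would run in one stage holds: along the path the bonds change in one stage.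

What does the molecule look like near the close of the stretch? The same two distances are the ones to read once more, now with the energy on the far side of the summit. 97% into the stretch of the path in which the bonds change, the electronic energy at B3LYP-D3(BJ)/def2-SVP in the gas phase stands at 7.9 kcal/mol below the complex of the two partners; C6-C3 is 1.63 Å long (bond order 0.90), C7-C1 is 1.74 Å long (0.83).

At 97% of that stretch the path is not yet at its end: the energy there lies 6.3 kcal/mol above the minimum at the product end of the path. The whole step has a -14.2 kcal/mol reaction energy in electronic energy between the minima at the two ends of the path at B3LYP-D3(BJ)/def2-SVP in the gas phase. For steps of this kind the more reliable ωB97M-V/def2-TZVP puts the reaction energy about 6 kcal/mol lower than B3LYP-D3(BJ)/def2-SVP does, which would make it about -20 kcal/mol for this step.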